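For the step `C[O:6][C:5][CH2:7]c1ccc([N+](=O)[O-])cc1>>C[O:6]/[CH:5]=[CH:7]/c1ccc([N+](=O)[O-])cc1`, at what point of its path does the saddle point lie, and where does that point stand among the steps of its class?

H7-C5 forms. H7-C7 breaks. The hydrogen H7 moves from C7 onto the neighbouring C5. As drawn, from left to right, this step is a 1,2-shift of hydrogen in a singlet carbene.

The reactant is the carbene, and its carbene centre is C5. As drawn, C5 holds two bonds, one to O6 and one to C7, and bears no hydrogen. O6 stands directly on that centre and carries a methyl group, so C5 bears a methoxy group. C7, the other reacting carbon, holds four bonds: to C5, to H7, to a second hydrogen and to a benzene ring. That ring of six carbons is not labelled, and it carries a nitro group at the position para to C7, so the aryl group on C7 is a para-nitrophenyl group. The nitro group is drawn with a positive formal charge on its nitrogen and a negative one on one of its oxygens, and the molecule as a whole is neutral. H7 thus starts on the carbon that bears the aryl group and ends on the carbon that bears the methoxy group.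

The product is an enol ether. In it C5 holds the former H7, O6 and C7, while C7 holds C5, the aryl group and the one hydrogen that stayed in place. C5 and C7 are joined by one line in the reactant and by two in the product, so C7-C5 rises to a double bond. That double bond is drawn with the methoxy group and the aryl group trans to each other. O6-C5 is drawn as a single line on both sides. Seen from the reacting atoms H7, C5 and C7, the neighbouring groups are the methoxy group on C5 and the para-nitrophenyl group on C7. The ring, the nitro group and the methyl group stay as drawn in both structures. The step joins one reactant to one product, with the same atoms on both sides.

A bond's progress is the share made of its change in Wiberg bond order from end to end of the path; the energies, electronic, in the gas phase, at B3LYP-D3(BJ)/def2-SVP, count from the minimum at the reactant end of the path. 19.1 kcal/mol up to the saddle point, -56.2 kcal/mol from end to end of the path. At the saddle point H7-C5 measures 1.32 Å (bond order 0.44) and H7-C7 measures 1.33 Å (bond order 0.45). 49%: so far, on the mean, the two forming and breaking bonds have come at the saddle point; over 74 steps of the class, computed alike, the median is 48%, and the middle eight tenths run from 38% to 52%: this step lies inside that span. Of these steps the half with a reaction energy of -53.6 kcal/mol or under has its saddle points at a median of 44%, the other half at 51%: in this class the bonds have come less far at the saddle points of the more downhill steps; this step is of the more downhill half. Over 116 classes computed alike the classes' saddle points lie at a median of 27% in the most downhill third of the classes, by their median reaction energies (-107.7 kcal/mol to -31.9 kcal/mol), of 40% in the middle third and of 51% in the third at the uphill end (-6.0 kcal/mol to +37.8 kcal/mol); this step's class, at -53.6 kcal/mol, stands in the first third; for related steps textbooks know this direction, the more downhill the earlier the saddle point, as the Hammond postulate. Within 10 points of the median of this step's class: there lie eight of ten or more of its steps, and so much a next step of the class has to allow for; less far the more downhill that next step is.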